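`[H]/N=[C:5](C)\[N+:4](=[CH:2]\C)[CH-:7]C`

Two bonds carry this rearrangement: C7-C5 forms and C5-N4 breaks. The reactant is `[H]/N=[C:5](C)\[N+:4](=[CH:2]\C)[CH-:7]C`, in which the positively charged nitrogen N4 holds three carbon neighbours: the imine carbon C5, the carbon C2 to which it is drawn with a double bond, and the carbon C7, which is drawn with a negative charge. The product is `[H]/N=[C:5](/C)[CH:7](C)/[N:4]=[CH:2]\C`. There C5, with its methyl group and its imine nitrogen, is attached to C7, and N4 is a neutral imine nitrogen that links C7 and C2. The whole carbon-nitrogen unit around C5 has moved from N4 to the neighbouring atom C7. In the reactant, C7 and C5 are both bonded to N4. At the transition state the three atoms C7, C5 and N4 form a ring, and C2 lies outside that ring.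

The drawn structures leave several matters open. How long are C7-C5 and C5-N4 near the top of the path, and what bond orders do they have there? Where in the course of the bond changes does the transition state lie? How high is the barrier? Does the migration pass through distinct phases?

Two conventions are needed for what comes next. As to the energies, barriers are counted from the minimum at the reactant end of the path; unless something else is named they are given in electronic energy, in the gas phase, at B3LYP-D3(BJ)/def2-SVP. As to the bonding, the bond orders are of Wiberg's kind, in the IAO basis.

The path is taken from the reactant end. The thing to look at on the way up is the triangle itself, namely the gap between the migrating carbon C5 and its destination C7, set beside the bond that still ties C5 to N4. In the calculation, at 24% of the stretch of the path in which the bonds change the electronic energy at B3LYP-D3(BJ)/def2-SVP in the gas phase is 24.2 kcal/mol above the minimum at the reactant end of the path, with C7-C5 at 1.90 Å (bond order 0.37), C5-N4 at 1.51 Å (0.80).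

The location of the saddle point is the next question. According to the computed path, the transition state lies at 30% of the stretch of the path in which the bonds change, and judged by how far the bond changes have come, the transition state is early. Regarding the two bonds of the triangle, at the transition state, C5-N4 is less advanced than C7-C5.

The height of the saddle point comes out as a 24.9 kcal/mol barrier in electronic energy above the minimum at the reactant end of the path at B3LYP-D3(BJ)/def2-SVP in the gas phase. A single-point energy on the same geometries gives a 24.0 kcal/mol barrier in electronic energy above the minimum at the reactant end of the path at ωB97M-V/def2-TZVP//B3LYP-D3(BJ)/def2-SVP in the gas phase.

On the matter of phases, along the path the bonds change in one stage.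

What remains is the far side of the saddle point. There the same two distances are to be read again, now with attention to what is left between C5 and N4 and to where the energy stands against the reactant minimum. The optimised path shows that at 74% of the stretch of the path in which the bonds change the electronic energy at B3LYP-D3(BJ)/def2-SVP in the gas phase is 1.3 kcal/mol below the minimum at the reactant end of the path, with C7-C5 at 1.58 Å (bond order 0.89), C5-N4 at 1.96 Å (0.14).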